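Look at the step first: `[Pd+:2](<-[P:4](C)(C)C)(<-[OH:1][B-:6](O)(O)[c:3]1cccs1)[c:5]1c2ccccc2sc1S(=O)(N1CCN(Cc2cc3c[nH]ccc-3n2)C(C1)=O)=O>>[Pd:2]([c:3]1sccc1)(<-[OH:1][B:6](O)O)(<-[P:4](C)(C)C)[c:5]1c2c(cccc2)sc1S(=O)(=O)N1CC(N(CC1)Cc1nc2-c(c1)c[nH]cc2)=O`. The origin of both energies and geometries is a neural network potential, OrbMol v2. Now start at the far end of the drawing, at a five-membered ring with a nitrogen, fused to a six-membered ring whose nitrogen carries a hydrogen. A methylene bridge takes you to a six-membered ring with two nitrogens and a carbonyl group. A sulfonyl group joins that ring to a benzothiophene. Walk along the thiophene ring, past the carbon that holds the sulfonyl group, and you reach C5, which is bonded to the metal, Pd2.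

What else sits on palladium? The phosphine is trimethylphosphine, bound through P4. The last donor is O1, a hydroxy oxygen that belongs to B6. Boron also holds two further hydroxy groups and a thienyl ring, attached through C3, the ring carbon beside sulfur. Which group moves? You have it already: that thienyl ring, travelling from boron to palladium. The drawing shows a transmetalation from a bound boronate.

The drawing leaves you some questions. Is C3 already in touch with the metal? C3 already touches Pd2 at the start, though the drawing shows no bond between the two. Which bonds change? The bond Pd2-C3 is completed, and C3-B6 is lost. How does the carbon arrive? Pd2-C3 passes from 2.28 Å at the outset to 2.10 Å at the top and to 2.04 Å at the finish. And how does it leave boron? At the outset C3-B6 is 1.67 Å, at the top 2.04 Å. What happens at the boron oxygens? B6-O1 moves from 1.55 Å through 1.48 Å at the top to 1.40 Å. At the top the sum of the three oxygen-boron-oxygen angles at B6 comes to 344°; it is 328° at the outset and 360° at the finish. What about the rest of the metal's surroundings? Pd2-C5 is 1.98 Å at all three points. Pd2-P4 runs from 2.23 Å at the outset to 2.29 Å at the top and to 2.33 Å at the finish. Pd2-O1 is 2.10 Å at the outset and 2.14 Å at the top. The potential approximates ωB97M-V/def2-TZVPD. And what faces what? At the top C3 stands opposite P4, and O1 opposite C5.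

What does the step cost you? Energies are gas-phase electronic energy, counted from the starting form. You climb to a saddle point 8.1 kcal/mol above the start. A single initial conformer lies behind the barrier. Counted from the start, the final form is 5.8 kcal/mol lower. You pay 13.9 kcal/mol for the reverse step. No further arrangement of the groups round palladium was computed.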